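Start from the ring of reacting atoms at the saddle point of `[CH:2]#[N+:8][NH-:5].CC(C)(C)[CH:4]=[C:7](C)C>>CC(C)(C)[C@@H:4]1[CH:2]=[N:8][NH:5][C:7]1(C)C`: C2, N8, N5, C7 and C4, a ring of five atoms.

As drawn, from left to right, this step is a 1,3-dipolar cycloaddition of a nitrile imine to an alkene.

Reading the left side: C2 carries one hydrogen and is drawn triple-bonded to N8, which bears the positive charge. N5 carries one hydrogen and the negative charge. In the alkene, C4 carries a hydrogen and the tert-butyl group, and C7 carries two methyl groups. On the right, two bonds form, C2-C4 and N5-C7. C4-C7 drops to a single bond, and C2-N8 is drawn double.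

The saddle point and the minima on both sides were optimised at B3LYP-D3(BJ)/def2-SVP, and each other level here is a single point on those geometries. How high does the barrier come out at each level? How large is the reaction energy at each? And how far does each barrier stand from the value at the geometry's own level?

Unless something else is named, an energy here is an electronic energy at B3LYP-D3(BJ)/def2-SVP in the gas phase and a barrier is counted from the separated molecules. For this saddle point, the barrier in electronic energy above the separated molecules in the gas phase, always with the saddle point and the minima on both sides as optimised at B3LYP-D3(BJ)/def2-SVP, comes to 6.4 kcal/mol at B3LYP-D3(BJ)/def2-SVP, 8.7 kcal/mol at M06-2X/6-311+G(d,p), 8.2 kcal/mol at PBE0-D3(BJ)/def2-TZVP, 10.0 kcal/mol at ωB97M-V/def2-TZVP, 9.5 kcal/mol at ωB97X-D/6-311+G(d,p) and 12.0 kcal/mol at ωB97X-D/def2-TZVP.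

Now the two sides of the step, with the product `CC(C)(C)[C@@H]1C=NNC1(C)C` set against the separate reactants. The calculation assigns the step a -62.2 kcal/mol reaction energy at B3LYP-D3(BJ)/def2-SVP in the gas phase, in electronic energy, between the separate, relaxed molecules of the two sides. Next comes a -68.8 kcal/mol reaction energy at M06-2X/6-311+G(d,p)//B3LYP-D3(BJ)/def2-SVP in the gas phase, in electronic energy, between the separate, relaxed molecules of the two sides. The following single point yields a -66.2 kcal/mol reaction energy at PBE0-D3(BJ)/def2-TZVP//B3LYP-D3(BJ)/def2-SVP in the gas phase, in electronic energy, between the separate, relaxed molecules of the two sides. Then there is a -68.4 kcal/mol reaction energy at ωB97M-V/def2-TZVP//B3LYP-D3(BJ)/def2-SVP in the gas phase, in electronic energy, between the separate, relaxed molecules of the two sides. After that stands a -69.0 kcal/mol reaction energy at ωB97X-D/6-311+G(d,p)//B3LYP-D3(BJ)/def2-SVP in the gas phase, in electronic energy, between the separate, relaxed molecules of the two sides. The remaining single point yields a -65.8 kcal/mol reaction energy at ωB97X-D/def2-TZVP//B3LYP-D3(BJ)/def2-SVP in the gas phase, in electronic energy, between the separate, relaxed molecules of the two sides.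

Back to the saddle point, with each barrier set against the geometry's own level, in the same order of levels. Start with the first single point: from B3LYP-D3(BJ)/def2-SVP to M06-2X/6-311+G(d,p)//B3LYP-D3(BJ)/def2-SVP the barrier, counted from the separated molecules, rises by 2.3 kcal/mol; both barriers are in electronic energy in the gas phase. For the second, from B3LYP-D3(BJ)/def2-SVP to PBE0-D3(BJ)/def2-TZVP//B3LYP-D3(BJ)/def2-SVP the barrier, counted from the separated molecules, rises by 1.8 kcal/mol; both barriers are in electronic energy in the gas phase. For the third, from B3LYP-D3(BJ)/def2-SVP to ωB97M-V/def2-TZVP//B3LYP-D3(BJ)/def2-SVP the barrier, counted from the separated molecules, rises by 3.6 kcal/mol; both barriers are in electronic energy in the gas phase. Then the fourth: from B3LYP-D3(BJ)/def2-SVP to ωB97X-D/6-311+G(d,p)//B3LYP-D3(BJ)/def2-SVP the barrier, counted from the separated molecules, rises by 3.1 kcal/mol; both barriers are in electronic energy in the gas phase. And for the fifth, from B3LYP-D3(BJ)/def2-SVP to ωB97X-D/def2-TZVP//B3LYP-D3(BJ)/def2-SVP the barrier, counted from the separated molecules, rises by 5.6 kcal/mol; both barriers are in electronic energy in the gas phase.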